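Let us begin with what stands on the board. We draw a ketene, and beside it the aldehyde `C[Si](C)(C)CC[CH:7]=[O:6]`. The fluoro member starts from `O=[C:4]=[CH:3]F`, the chloro member from `O=[C:4]=[CH:3]Cl`, and that one group is all that changes. The group sits directly on C3, the terminal carbon of the ketene, and C3 is itself a reacting atom. As we draw the step, C3-C7 forms and C4-O6 forms, with C7 and O6 the carbon and oxygen of the aldehyde. The product `C[Si](C)(C)CC[C@H]1OC(=O)[C@H]1F` holds a four-membered lactone ring, and so does `C[Si](C)(C)CC[C@H]1OC(=O)[C@H]1Cl`.

From these structures the forecaster pictured O6 pushing onto C4 while negative charge gathered on C3. It reasoned that either halogen would pull electron density away and would make C4 a stronger electrophile. The forecaster argued that fluorine would feed its lone pairs into the ketene and would leave C4 a poorer electrophile. It reasoned that those lone pairs would repel the charge on C3. The forecaster thought that chlorine would donate far less and would spread that charge over its large, soft electron cloud. The forecaster expected the chloro member to have the lower barrier, and it expected a clear gap between the two.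

Energies are given in electronic energy at ωB97M-V/def2-TZVP//B3LYP-D3(BJ)/def2-SVP in the gas phase, unless something else is named, and a barrier is counted from the separated molecules. On the ordering of the two members, the blind forecast that the chloro member would have the lower barrier does not hold: the barrier in electronic energy above the separated molecules at ωB97M-V/def2-TZVP//B3LYP-D3(BJ)/def2-SVP in the gas phase for the fluoro member, 11.5 kcal/mol, is lower than that for the chloro member, 15.9 kcal/mol. The blind forecast of 2.0 kcal/mol for the gap by which the chloro member would lie below the other, both barriers taken in electronic energy above the separated molecules at ωB97M-V/def2-TZVP//B3LYP-D3(BJ)/def2-SVP in the gas phase, came out 6.4 kcal/mol too large. In the calculation, the barrier in electronic energy above the separated molecules at ωB97M-V/def2-TZVP//B3LYP-D3(BJ)/def2-SVP in the gas phase of the chloro member lies 4.4 kcal/mol above that of the fluoro member.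

Now we turn to the two transition states. The halogen stands on C3, and the bond we ask about next is C3-C7: C3-C7 at the transition state of the fluoro member, 2.41 Å, is longer than that bond at the transition state of the chloro member, 2.36 Å. Next door to C3 sits C4, and the bond to ask about there is C4-O6: C4-O6 at the transition state of the chloro member, 1.75 Å, is shorter than that bond at the transition state of the fluoro member, 1.81 Å. As for where the two structures stand on the path, the transition state is early in both members. Bond orders are Wiberg bond orders in the IAO basis, at B3LYP-D3(BJ)/def2-SVP. How far have the two forming bonds come, and how evenly? The two members are about the same in the mean share of their change in bond order that the two forming bonds have made and the synchronicity, all at the transition state. Where does the step end? The reaction energy in electronic energy between the separate, relaxed molecules of the two sides at ωB97M-V/def2-TZVP//B3LYP-D3(BJ)/def2-SVP in the gas phase for the fluoro member, -46.7 kcal/mol, is lower than that for the chloro member, -39.7 kcal/mol. We close on a second pair of barriers: the barrier in electronic energy above the separated molecules at B3LYP-D3(BJ)/def2-SVP in the gas phase for the chloro member, 11.5 kcal/mol, is higher than that for the fluoro member, 8.5 kcal/mol.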